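`CC/[CH:1]=[N+:5](/C)[CH2-:3].CO[C:7](C)=[CH2:2]>>CC[C@H:1]1[N:5](C)[CH2:3][C@:7](C)(OC)[CH2:2]1`

`C[N+:5](=[CH2:1])[CH2-:3].CO[C:7](C)=[CH2:2]>>CO[C@@:7]1(C)[CH2:3][N:5](C)[CH2:1][CH2:2]1`

One class holds both reactions shown: taken from left to right as drawn, either one is a 1,3-dipolar cycloaddition of an azomethine ylide to an alkene.

The single change between the two structures lies on C1: the ethyl member carries an ethyl group there, and the hydrogen member carries a hydrogen atom in its place. The left-hand side of each member holds two separate molecules. One is the azomethine ylide, in which C1 is double-bonded to N5, N5 bears a methyl group and a formal positive charge, and C3 is a methylene end with a formal negative charge. The other is the alkene, in which the methylene end C2 is double-bonded to C7, and C7 bears a methyl group and a methoxy group. The right-hand side of each member is one molecule, built on a five-membered ring of N5, C1, C2, C7 and C3. Two bonds form, C1-C2 and C3-C7. C1-N5 drops to a single bond, and C2-C7 drops to a single bond. The formal charges on N5 and C3 are gone. The changed group stands directly on C1 on both sides, an atom whose bonds change: on the left it is attached to the carbon double-bonded to N5, and on the right to the ring carbon joined to C2 and N5.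

One definition serves both members: right-hand side less left-hand side, taken between the separate, relaxed molecules of the two sides; the same structures, optimised at B3LYP-D3(BJ)/def2-SVP, are used for both kinds of energy, and the harmonic frequencies come from that level; lower means further towards the negative; at 1.0 kcal/mol or less apart, two reaction energies are too close to call; the four reaction energies are computed at B3LYP-D3(BJ)/def2-SVP for the gas phase; a molecule's zero-point-corrected energy takes in, beside the electronic energy, the energy that its harmonic vibrations keep at absolute zero. The ethyl member's reaction energy in electronic energy amounts to -60.7 kcal/mol, the hydrogen member's to -62.7 kcal/mol; the difference comes to 2.0 kcal/mol, and the lower value belongs to the hydrogen member. The reaction energies in the zero-point-corrected energy are -55.1 kcal/mol (the ethyl member) and -57.0 kcal/mol (the hydrogen member), so that the hydrogen member lies 1.9 kcal/mol lower. The difference, the hydrogen member's reaction energy less the ethyl member's, is itself a reaction energy: that of a formal exchange, the hydrogen member's reaction run forwards and the ethyl member's run backwards. The shifts from electronic energy to the zero-point-corrected energy are +5.6 kcal/mol (the ethyl member) and +5.7 kcal/mol (the hydrogen member): the difference goes from -2.0 kcal/mol to -1.9 kcal/mol, a change of 0.1 kcal/mol. The count for this class covers 381 pairs built from 354 reactions: this change of the kind of energy shifts a reaction energy by 5.2 kcal/mol and the difference within a pair by 0.3 kcal/mol, median sizes; in eight pairs out of ten the difference changes by at most 0.6 kcal/mol; for the 298 pairs that can be ranked in electronic energy, the ranking in the zero-point-corrected energy is the same in 289, reversed in none and too close to call in 9; this pair was itself counted. Looking ahead to the next pair of this class, the difference in the zero-point-corrected energy can be put equal to the one in electronic energy, a rule that is off by 0.6 kcal/mol or less eight times out of ten; of the 298 ranked pairs the ranking survives in 289; single reaction energies are shifted at least twice as much, 5.2 kcal/mol against 0.3 kcal/mol in the median; whether the harmonic treatment is right in itself, these counts do not say. In this pair the difference changes by 0.1 kcal/mol, within the rule's 0.6 kcal/mol; the hydrogen member stays the lower member, in electronic energy and in the zero-point-corrected energy.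

How often such an estimate holds was counted on some computed cases of the class; for further cases it may hold less often.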